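Start where the two molecules lie side by side and every bond is still as drawn. One is `CC(=O)C#[N+][O-]`, with labels `CC(=O)[C:5]#[N+:9][O-:7]`: an acetyl group sits on C5, C5 is triply bonded to N9, and N9 carries the positive formal charge while its neighbour O7 carries the negative one. The other is `CC1=CC1`, with labels `C[C:4]1=[CH:1]C1`: a three-membered carbon ring whose double bond joins C4, which bears a methyl group, and C1, which bears a hydrogen.

The product is `CC(=O)[C:5]1=[N:9][O:7][C@:4]2(C)C[C@H:1]12`. Reading it against the starting materials shows what has to happen. C5-C1 forms and O7-C4 forms. The triple bond C5-N9 drops to a double bond, and the ring double bond C1-C4 drops to a single bond. The small carbon ring stays intact and ends up sharing its C1-C4 edge with a new ring made of C5, N9, O7, C4 and C1. At the transition state the reacting atoms form a ring of five atoms.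

That leaves the questions a drawing cannot settle. How high is the barrier? Where on the path does the top lie? Do the two new bonds close together, or one after the other?

Two conventions come in here. For the energies, barriers are counted from the complex of the two partners; unless something else is named they are given in electronic energy, in the gas phase, at B3LYP-D3(BJ)/def2-SVP. For the bonds, bond orders are Wiberg bond orders in the IAO basis.

Now walk along the path from the reactant end. The place to stop is the top of the hill, and the things to look at there are the two gaps that have to close, one between the carbons C5 and C1, the other between O7 and the methyl-bearing C4. In the calculation, 16% into the stretch of the path in which the bonds change, the electronic energy at B3LYP-D3(BJ)/def2-SVP in the gas phase stands at 8.7 kcal/mol above the complex of the two partners; C5-C1 is 2.23 Å long (bond order 0.22), O7-C4 is 2.75 Å long (0.11). This point is the saddle point itself, and its height is a barrier of 8.7 kcal/mol in electronic energy above the complex of the two partners at B3LYP-D3(BJ)/def2-SVP in the gas phase. A single-point energy on the same geometry with the second method yields a barrier of 10.8 kcal/mol in electronic energy above the complex of the two partners at ωB97M-V/def2-TZVP//B3LYP-D3(BJ)/def2-SVP in the gas phase.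

Past the top, keep watching the same two distances and their bond orders, and note where the energy stands relative to the starting complex. The computed path has this to show: 75% into the stretch of the path in which the bonds change, the electronic energy at B3LYP-D3(BJ)/def2-SVP in the gas phase stands at 35.8 kcal/mol below the complex of the two partners; C5-C1 is 1.52 Å long (bond order 0.96), O7-C4 is 2.03 Å long (0.60).

What remains is the question of sequence for the two new bonds, and here the calculation finds that along the path C5-C1 changes before O7-C4.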